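The bonds to be made and broken carry their atom labels in `CCC[C:9](/[CH:4]=[N:3]/C)=[N+:7]=[N-:5]>>CCC[c:9]1[cH:4][n:3](C)[n:5][n:7]1`. The step drawn here, read from left to right, is a ring closure of an alpha-diazoimine to a 1,2,3-triazole. N3-N5 is the one new bond, and no bond breaks outright. The left side is an open chain with two linked units. In the imine unit, C4 is double-bonded to N3. In the diazo unit, C9 is double-bonded to N7, N7 is double-bonded to the terminal N5, and the formal positive charge stands on N7 with the formal negative charge on N5. A single bond, C4-C9, joins the two units. The new bond links the two ends of this chain, the imine nitrogen N3 and the terminal nitrogen N5. The right side is a five-membered ring of two carbons and three nitrogens, uncharged as drawn. In a drawing of that ring with localised bonds, N3-C4 and N7-C9 each drop to a single bond and C4-C9 rises to a double bond. N3 carries a methyl group, C4 a hydrogen and C9 a propyl chain. The class is one in which one molecule becomes another; energies, geometries and harmonic frequencies alike come from B3LYP-D3(BJ)/def2-SVP, gas phase; each reaction energy is the difference between the reactant and the product, each at its lowest located minimum: what the product side has, less what the reactant side has; free energies are for ideal gases at 298.15 K, each species at 1 atm. The correction of this step is +2.2 kcal/mol: its reaction energy is -22.1 kcal/mol in electronic energy and -19.9 kcal/mol in free energy. +0.8 kcal/mol is the entropy term by itself: with the count of molecules unchanged, translation carries over and rotation nearly so; zero-point energy and thermal enthalpy make up the other +1.4 kcal/mol of the correction. Class aside, over 14,077 computed steps in which one molecule becomes another, none larger than 26 non-hydrogen atoms, the median of the corrections is 0.0 kcal/mol and four in five fall between -1.7 kcal/mol and +2.8 kcal/mol; where no class is known, nothing is added to the electronic reaction energy; keep a margin of 2.8 kcal/mol. Counting this class alone, 92 steps give a median correction of +3.1 kcal/mol, four in five between +2.3 kcal/mol and +3.7 kcal/mol; this step's own correction lies under that range. The finer rule puts the reaction energy in free energy of a further step of the class at its electronic reaction energy plus 3.1 kcal/mol, margin 0.8 kcal/mol, that range's farthest reach from its median; a margin here is on the correction alone, not on the reaction energy's own accuracy. This step by the coarser rule: -22.1 kcal/mol unchanged, against -19.9 kcal/mol from the calculation, a gap of 2.2 kcal/mol, inside that rule's margin of 2.8 kcal/mol. With the class's median instead, -22.1 kcal/mol plus 3.1 kcal/mol makes -19.0 kcal/mol, 0.9 kcal/mol away from the computed -19.9 kcal/mol, outside the class's margin of 0.8 kcal/mol; here the class's rule comes nearer.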